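`CC[N:6](/[CH:8]=[N:9]/c1cc(F)cc(F)c1)[C:3](C)=O`

The step starts from a nitrogen, N6, that carries three groups: an ethyl group, an acetyl group bonded through its carbonyl carbon C3, and the amidine carbon C8. C8 bears one hydrogen and is double-bonded to N9, and N9 carries a phenyl ring with two fluorine atoms. The reaction as drawn is `CC[N:6](/[CH:8]=[N:9]/c1cc(F)cc(F)c1)[C:3](C)=O>>CC/[N:6]=[CH:8]/[N:9](c1cc(F)cc(F)c1)[C:3](C)=O`.

The step drawn here, read from left to right, is a 1,3-shift of an acyl group between the two nitrogens of an amidine.

What has to change? C3-N9 forms and C3-N6 breaks. In the drawing, N6-C8 rises to a double bond and C8-N9 drops to a single bond. The ethyl group stays on N6 and the ring stays on N9.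

How high is the saddle point between the two ends? What follows is electronic energy at ωB97M-V/def2-TZVP on geometries from B3LYP-D3(BJ)/def2-SVP in the gas phase, with each barrier counted from the reactant at its lowest located minimum, wherever nothing else is named. On that footing the calculation gives a barrier of 40.9 kcal/mol above the reactant at its lowest located minimum, in electronic energy at ωB97M-V/def2-TZVP//B3LYP-D3(BJ)/def2-SVP in the gas phase.

What becomes of that number once the energy is something other than bare electronic energy? Next in line comes a barrier of 38.8 kcal/mol above the reactant at its lowest located minimum, in electronic energy with zero-point energy at ωB97M-V/def2-TZVP//B3LYP-D3(BJ)/def2-SVP in the gas phase.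

The enthalpy of activation is the difference in enthalpy between the saddle point and the reactant, the heat taken up in reaching the saddle point at constant pressure. For this step the value is a barrier of 38.9 kcal/mol above the reactant at its lowest located minimum, in enthalpy at ωB97M-V/def2-TZVP//B3LYP-D3(BJ)/def2-SVP in the gas phase.

Free energy comes next, and the step shows a barrier of 38.5 kcal/mol above the reactant at its lowest located minimum, in free energy (harmonic, 1 atm) at ωB97M-V/def2-TZVP//B3LYP-D3(BJ)/def2-SVP in the gas phase. The treatment of the low modes is a further choice, and it leads to a barrier of 38.8 kcal/mol above the reactant at its lowest located minimum, in free energy (low modes after Grimme, 1 atm) at ωB97M-V/def2-TZVP//B3LYP-D3(BJ)/def2-SVP in the gas phase. The standard state is the remaining choice, and here the step has a barrier of 38.5 kcal/mol above the reactant at its lowest located minimum, in free energy (harmonic, 1 M) at ωB97M-V/def2-TZVP//B3LYP-D3(BJ)/def2-SVP in the gas phase and a barrier of 38.8 kcal/mol above the reactant at its lowest located minimum, in free energy (low modes after Grimme, 1 M) at ωB97M-V/def2-TZVP//B3LYP-D3(BJ)/def2-SVP in the gas phase.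

What happens if the geometries stay as they are and the method for the energy changes? One set of structures, the saddle point and the minima on both sides as optimised at B3LYP-D3(BJ)/def2-SVP, gives a barrier in electronic energy above the reactant at its lowest located minimum in the gas phase of 39.0 kcal/mol at B3LYP-D3(BJ)/def2-SVP, 39.6 kcal/mol at B3LYP-D3(BJ)/6-31G(d), 42.6 kcal/mol at M06-2X/def2-TZVP, 40.6 kcal/mol at ωB97X-D/def2-TZVP and 40.9 kcal/mol at ωB97M-V/def2-TZVP.

How does each of these stand against the level of the geometries? Keeping the functional, set against B3LYP-D3(BJ)/def2-SVP, B3LYP-D3(BJ)/6-31G(d)//B3LYP-D3(BJ)/def2-SVP moves the barrier, counted from the reactant at its lowest located minimum, by 0.6 kcal/mol: the two values count as about the same; both barriers are in electronic energy in the gas phase. Turning to another functional, set against B3LYP-D3(BJ)/def2-SVP, M06-2X/def2-TZVP//B3LYP-D3(BJ)/def2-SVP raises the barrier, counted from the reactant at its lowest located minimum, by 3.6 kcal/mol; both barriers are in electronic energy in the gas phase. Then, set against B3LYP-D3(BJ)/def2-SVP, ωB97X-D/def2-TZVP//B3LYP-D3(BJ)/def2-SVP raises the barrier, counted from the reactant at its lowest located minimum, by 1.6 kcal/mol; both barriers are in electronic energy in the gas phase.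

Where does the step lead? It ends at `CC/[N:6]=[CH:8]/[N:9]([C:3](C)=O)c1cc(F)cc(F)c1`, with the acetyl group on N9 and the ethyl group on N6.

The step has a reaction energy that comes to 7.6 kcal/mol between the minima at the two ends of the path, in electronic energy at B3LYP-D3(BJ)/def2-SVP in the gas phase.

It also has a reaction energy that comes to 6.5 kcal/mol between the minima at the two ends of the path, in electronic energy at ωB97M-V/def2-TZVP//B3LYP-D3(BJ)/def2-SVP in the gas phase.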